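A: Take the two reactants as drawn, `O=[N:4][NH:2][O:6][CH3:8]` and `C[CH2:8][O:6][NH:2][N:4]=O`. In both, C8 is bonded to O6, O6 to N2, and N2 to the nitroso nitrogen N4. N2 bears a hydrogen, and N4 bears a doubly bonded oxygen.

B: And the products?

A: `O=[N+:4]([NH:2][O-:6])[CH3:8]` and `C[CH2:8][N+:4](=O)[NH:2][O-:6]`. C8-N4 forms and C8-O6 breaks. The drawn product has a formal positive charge on N4 and a formal negative charge on O6. The reacting atoms C8, O6, N2 and N4 make a ring of four atoms at the saddle point.

B: What is the one change?

A: The group on C8. In the hydrogen member C8 is a methyl carbon. In the methyl member C8 is a methylene carbon with a further methyl group on it. The varied group sits directly on the atom that gives up one bond and takes on another.

B: What would one say from the structures alone?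

A: The forecaster pictured C8 bridged between O6 and N4 with both bonds partial. It reasoned that such a carbon should carry positive character, because the oxygen would pull electrons away while the nitrogen would not yet have donated its lone pair. The forecaster argued that an added alkyl group should stabilise that carbon. It thought the added methyl group would cost something in the tight ring, but it judged that the electronic gain should outweigh this. The forecaster concluded that the methyl member should have the lower barrier, with a gap that it expected to be of limited size.

B: Conventions before any energy, please.

A: Here they are: unless something else is named, an energy here is an electronic energy at B3LYP-D3/TZVP in the gas phase, and a barrier is counted from the reactant as the data set optimised it on its own. The energies are the RGD1 data set's own, at B3LYP-D3/TZVP; the set assigned each saddle point to its reaction with a trained classifier and reports no path followed from any of them at a DFT level; bond orders and charges are ours, at B3LYP-D3(BJ)/def2-SVP on the data set's geometries.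

B: Which member has which barrier?

A: On the ranking of the two: the blind forecast that the methyl member would have the lower barrier holds: the barrier in electronic energy at B3LYP-D3/TZVP in the gas phase (above the reactant as the data set optimised it on its own) for the hydrogen member, 54.6 kcal/mol, is higher than that for the methyl member, 52.3 kcal/mol. From one member to the other, the calculation gives that the barrier in electronic energy at B3LYP-D3/TZVP in the gas phase (above the reactant as the data set optimised it on its own) of the methyl member lies 2.3 kcal/mol below that of the hydrogen member. On the size of the gap: the blind forecast of 1.5 kcal/mol for the gap by which the methyl member would lie below the other, both barriers taken in electronic energy at B3LYP-D3/TZVP in the gas phase (above the reactant as the data set optimised it on its own), came out 0.8 kcal/mol too small, which counts as a hit.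

B: Where do the two steps come out in energy?

A: The calculation gives that the reaction energy in electronic energy at B3LYP-D3/TZVP in the gas phase (between the molecules of the two sides, each as the data set optimised it on its own) for the hydrogen member, 2.9 kcal/mol, and that for the methyl member, 3.8 kcal/mol, are about the same.

B: Now the saddle points. How far has each bond changed?

A: A word on the scale: the bond orders are of Wiberg's kind, in the IAO basis, at B3LYP-D3(BJ)/def2-SVP on the data set's geometries. On the two changing bonds, at the transition state of the hydrogen member, C8-N4 is less advanced than C8-O6, and at the transition state of the methyl member, C8-N4 is less advanced than C8-O6. Side by side, the two members are about the same in the share of its change in bond order that C8-N4 has made and the share of its change in bond order that C8-O6 has made, all at the transition state, and the transition state is central in both members.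

B: The group stands on C8. What of the breaking bond's length?

A: The calculation gives that C8-O6 at the transition state of the methyl member, 2.21 Å, is longer than that bond at the transition state of the hydrogen member, 2.13 Å.

B: And the forming bond?

A: There the calculation gives that C8-N4 at the transition state of the methyl member, 2.28 Å, is longer than that bond at the transition state of the hydrogen member, 2.20 Å.

B: Does the C8-N4 distance at the transition state go along with the barrier here?

A: In this pair the lower barrier in electronic energy at B3LYP-D3/TZVP in the gas phase goes with the longer C8-N4 distance at the transition state.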